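In `C1N[C@H]1[C:6]#[C:3][CH2:2][OH:5]>>C1N[C@H]1[C:6](=[C:3]=[CH2:2])[OH:5]`, as drawn, C6 sits directly on a three-membered ring of two carbons and one nitrogen, attached through the ring carbon that bears one hydrogen and is a stereocentre, while C2 is a methylene carbon carrying the hydroxyl group of O5. A carbon-oxygen bond forms, a carbon-oxygen bond breaks, a carbon-carbon single bond becomes a double bond and a carbon-carbon triple bond becomes a double bond: this pattern the step shares with the other members of its class, steps that start from one molecule, all from two public data sets, all recomputed alike. In the steps of one class the same bonds change and the same ones share an atom; the members have at most 8 non-hydrogen atoms. The reactant is an alkyne with a primary alcohol at one end and the small ring at the other. C3 and C6 share the triple bond, and neither of them bears a hydrogen. C3 has C2 as its other neighbour, and C6 has the ring carbon. The ring nitrogen carries one hydrogen and has no bond to any reacting atom. The hydroxyl group changes place from one end of the three-carbon chain to the other: O5-C2 breaks and O5-C6 forms. C3-C6 goes from a triple to a double bond, and C2-C3 rises to a double bond. At the saddle point, O5, C2, C3 and C6 make up a ring of four atoms. The product is an allene with two adjacent double bonds along C2, C3 and C6: C2 is now a terminal methylene end, C3 bears just its two carbon neighbours, and C6 bears the hydroxyl group and the small ring. Counted from the minimum at the reactant end of the path: electronic energies, gas phase, geometries from B3LYP-D3(BJ)/def2-SVP throughout. Between B3LYP-D3(BJ)/def2-SVP and ωB97M-V/def2-TZVP this step's barrier moves by -0.8 kcal/mol: from 67.5 kcal/mol to 66.7 kcal/mol. Among the 34 steps of its class computed alike the median move is +0.1 kcal/mol; between -0.8 kcal/mol and +3.0 kcal/mol lie eight of ten: this step lies at the lower edge of that span. A small median move, +0.1 kcal/mol: the allowance is what to mind; what carries over to a next step computed alike is the barrier at B3LYP-D3(BJ)/def2-SVP plus the class's median, with an allowance of 2.9 kcal/mol, as an estimate of the barrier at ωB97M-V/def2-TZVP: in the class itself that held for eight of ten or more of the steps. Left as it stands, this step's 67.5 kcal/mol at B3LYP-D3(BJ)/def2-SVP lies 0.8 kcal/mol from its barrier at ωB97M-V/def2-TZVP; adding the median gives 67.6 kcal/mol and leaves 0.9 kcal/mol: within the allowance; here the barrier at B3LYP-D3(BJ)/def2-SVP taken as it is lies nearer than the sum. This step is one of the 34 steps counted.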